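What happens when these two molecules react, and how high is the barrier: `O=c1o[cH:4][cH:7][cH:2][cH:8]1.CC(=O)/[CH:1]=[CH:5]/C(F)(F)F>>CC(=O)[C@H:1]1[C@@H:8]2C(=O)O[C@@H:4]([CH:7]=[CH:2]2)[C@@H:5]1C(F)(F)F`?

The forecaster's first thought on seeing the structures was that the open-chain alkene should be electron-poor, with an acetyl group on C1 and a trifluoromethyl group on C5. Let us set that thought beside the drawing. As drawn, from left to right, this step is a Diels-Alder reaction of a 2-pyrone with an alkene. Partner A is `O=c1[cH:8][cH:2][cH:7][cH:4]o1`, which bears C2, C4, C7 and C8, and partner B is `CC(=O)/[CH:1]=[CH:5]/C(F)(F)F`, which bears C1 and C5.

Walk round the ring of partner A from its carbonyl carbon: you pass C8, C2, C7, C4 and the ring oxygen, and that oxygen closes back onto the carbonyl carbon. C8 therefore sits next to the carbonyl carbon, and C4 sits next to the ring oxygen. Two new bonds form, C8-C1 and C4-C5. C1-C5 drops to a single bond, and so do C8-C2 and C7-C4, while C2-C7 rises to a double bond. In the product, C8 and C4 are linked by three bridges: the carbonyl carbon with the ring oxygen, the pair C2 and C7, and the pair C1 and C5.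

Now back to the forecaster, step by step. The forecaster expected the two new bonds to be unequal. It reasoned, mistakenly, that C4 would be the more electron-rich end of the four-carbon stretch in the ring; that end is in fact C8. The forecaster argued, again mistakenly, that conjugation with the acetyl group would make C1 the electrophilic carbon of the alkene; that conjugation makes the far carbon, C5, the electrophilic one. It concluded that C4-C5 would form less readily, and that C8-C1 would be the shorter, more advanced bond. For the barrier, the forecaster expected partner A to be a reluctant reactant, since its ring would lose stabilisation in the step. The electron-poor alkene was expected to pull the barrier the other way. The forecaster judged that both bonds would still be beyond their final lengths at the transition state, and that this transition state would be central.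

Put all of that aside for a moment and take the calculation one item at a time, beginning with the geometry. The optimised saddle point has a C8-C1 distance of 2.34 Å at the transition state. The forecast of 2.15 Å for C8-C1 came out 0.19 Å too short. Across the other pair of atoms it has a C4-C5 distance of 2.09 Å. The forecast of 2.45 Å for C4-C5 came out 0.36 Å too long. The finished bonds appear in the product as a C8-C1 distance of 1.58 Å at the product end of the path and a C4-C5 distance of 1.55 Å.

How far have the bonds come at the saddle point? To answer that we need a measure: by bond order is meant the Wiberg bond order in the IAO basis, by charge the IAO charge, at B3LYP-D3(BJ)/def2-SVP. The new bonds appear as C8-C1 with a bond order of 0.31 at the transition state and C4-C5 with a bond order of 0.44. The ring of partner A has C2-C7 with a bond order of 1.49, C8-C2 with a bond order of 1.37 and C7-C4 with a bond order of 1.31, and partner B has C1-C5 with a bond order of 1.39. C8-C1 has made 34% of its change in bond order, and C4-C5 has made 46% of its change in bond order. The two forming bonds have made 40% of their change in bond order on average. Along the path the bonds change in one stage. The blind forecast that the transition state would be central does not hold: this is an early transition state.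

What about the frontier orbitals and the flow of charge? The gap from the HOMO of partner B to the LUMO of partner A at B3LYP-D3(BJ)/def2-SVP, 5.5 eV, is larger than the gap from the HOMO of partner A to the LUMO of partner B at B3LYP-D3(BJ)/def2-SVP, 4.3 eV. At the saddle point, partner A has given up 0.09 e of charge at the transition state, and partner B has taken up 0.09 e of charge at the transition state.

That leaves the energy, which is the other half of your question. We need a convention here: barriers are counted from the complex of the two partners; unless something else is named they are given in enthalpy, in the gas phase, at PBE0-D3(BJ)/def2-SVP//B3LYP-D3(BJ)/def2-SVP. Across the whole path the calculation gives a -26.3 kcal/mol reaction energy in enthalpy between the minima at the two ends of the path at PBE0-D3(BJ)/def2-SVP//B3LYP-D3(BJ)/def2-SVP in the gas phase. It helps to look at the price of bending each molecule and at the attraction between them. The electronic distortion energy of partner B at B3LYP-D3(BJ)/def2-SVP in the gas phase, 14.2 kcal/mol, is smaller than that of partner A, 21.4 kcal/mol. The two bent partners then meet with an electronic interaction energy of -24.8 kcal/mol between the two distorted partners at the transition state at B3LYP-D3(BJ)/def2-SVP in the gas phase. Now for the barrier itself, taken across several functionals. With the saddle point and the minima on both sides kept as optimised at B3LYP-D3(BJ)/def2-SVP, the barrier in enthalpy above the complex of the two partners in the gas phase comes to 20.8 kcal/mol at B3LYP-D3(BJ)/def2-SVP, 20.8 kcal/mol at B3LYP-D3(BJ)/6-31G(d), 23.2 kcal/mol at ωB97M-V/def2-TZVP, 24.9 kcal/mol at ωB97X-D/6-311+G(d,p) and 17.0 kcal/mol at PBE0-D3(BJ)/def2-SVP. The blind forecast of 20.5 kcal/mol for the barrier in enthalpy above the complex of the two partners at PBE0-D3(BJ)/def2-SVP//B3LYP-D3(BJ)/def2-SVP in the gas phase came out 3.5 kcal/mol too high.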